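Before any number is brought in, it is worth asking what the drawing alone settles. The reactant is `N/[C:2](=[CH:1]/O)[NH:7][NH:5]N`. C1 is an alkene carbon that bears a hydroxyl group and one hydrogen, and it is doubly bonded to C2. C2 carries an amino group and is singly bonded to N7. N7 has one hydrogen of its own and is joined to N5. N5 holds H5 and a terminal amino group. The product is `N/[C:2]([CH2:1]O)=[NH+:7]/[N-:5]N`. There the former H5 sits on C1, which has become a saturated carbon still bearing its hydroxyl group. C2 is drawn with a double bond to N7, N7 carries a formal positive charge, and N5 carries a formal negative charge.

So the list of changes is short. C1-H5 forms. N5-H5 breaks. C2-C1 drops to a single bond. The hydrogen travels across the chain C1, C2, N7, N5, and with H5 itself the reacting atoms close a ring of five at the transition state.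

What remains open? Where do the atoms stand at the start of the stretch in which the bonds change, and what is the energy there? Where on that stretch does the transition state lie? How high is it? And what is left of N5-H5 once the top has been passed?

Two conventions have to be fixed to make the answers readable. On energies, what follows is electronic energy at B3LYP-D3(BJ)/def2-SVP in the gas phase wherever nothing else is named, with each barrier counted from the minimum at the reactant end of the path. On bonding, the bond orders are of Wiberg's kind, in the IAO basis.

The thing to look at near the start is the distance from H5 to C1, set against the bond that H5 still has to N5. The calculation finds that at 3% of the stretch of the path in which the bonds change the electronic energy at B3LYP-D3(BJ)/def2-SVP in the gas phase is 22.4 kcal/mol above the minimum at the reactant end of the path, with C1-H5 at 2.08 Å (bond order 0.06), N5-H5 at 1.04 Å (0.85).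

The next thing a sceptic wants is the position of the top. Computed along the path, the transition state lies at 48% of the stretch of the path in which the bonds change. As for its character, judged by how far the bond changes have come, the transition state is central. Is there any resting place on the way? In the calculation, the path runs in one stage.

How far along does each of the two bonds to H5 reach the midpoint of its change? For the new bond, C1-H5 reaches half of its change at 45% of the stretch of the path in which the bonds change. For the old one, N5-H5 reaches half of its change at 45% of that stretch.

Now the height. The saddle point stands for a 47.0 kcal/mol barrier in electronic energy above the minimum at the reactant end of the path at B3LYP-D3(BJ)/def2-SVP in the gas phase. Does that figure depend on the method used for the geometry? A second energy evaluation on the same structures yields a 47.8 kcal/mol barrier in electronic energy above the minimum at the reactant end of the path at ωB97M-V/def2-TZVP//B3LYP-D3(BJ)/def2-SVP in the gas phase.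

Beyond the top, the question is where H5 sits between its two partners and what the energy is there. On the product side, at 74% of the stretch of the path in which the bonds change the electronic energy at B3LYP-D3(BJ)/def2-SVP in the gas phase is 39.9 kcal/mol above the minimum at the reactant end of the path, with C1-H5 at 1.13 Å (bond order 0.83), N5-H5 at 2.00 Å (0.09).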